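Notes to self, one change, two reactions. The benzyl member runs as `F[B-:4](F)([CH2:6][CH:9]=[CH2:7])[N+:8](Cc1ccccc1)=[CH2:1]>>F[B:4](F)[N:8](Cc1ccccc1)[CH2:1][CH2:7][CH:9]=[CH2:6]`, and the (methoxycarbonyl)methyl member runs as `COC(=O)C[N+:8]([B-:4](F)(F)[CH2:6][CH:9]=[CH2:7])=[CH2:1]>>COC(=O)C[N:8]([B:4](F)F)[CH2:1][CH2:7][CH:9]=[CH2:6]`. Reading the drawings: N8 carries a positive charge and B4 a negative one. B4 holds two fluorines, N8 and the chain through C6. N8 is double-bonded to the methylene carbon C1 and singly bonded to B4. The only thing varied is the group on N8. In both members the atom attached to N8 is a methylene carbon, and the difference begins at the next atom out: a phenyl ring in the benzyl member, the ester carbon in the other.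

Where does that put the group relative to the reacting atoms? C7-C1 forms and C6-B4 breaks in the same step. C9-C6 rises to a double bond, and C7-C9 and N8-C1 each drop to a single bond. N8 neither gains nor loses a neighbour, but its two neighbours C1 and B4 are the atoms where a bond forms and a bond breaks. The varied group therefore sits next to both, on the atom between them.

Open questions. How high is the barrier in each member? What do the new bond at C1 and the breaking bond at B4 look like at each saddle point? Where does each step end?

Start with energies. Unless something else is named, an energy here is an electronic energy at ωB97M-V/def2-TZVP on geometries from B3LYP-D3(BJ)/def2-SVP in the gas phase and a barrier is counted from the reactant at its lowest located minimum. Going from the (methoxycarbonyl)methyl member to the benzyl member raises the barrier in electronic energy above the reactant at its lowest located minimum at ωB97M-V/def2-TZVP//B3LYP-D3(BJ)/def2-SVP in the gas phase by 3.3 kcal/mol, from 13.7 kcal/mol to 17.0 kcal/mol.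

Now the two saddle points. In each member C7, C1, N8, B4, C6 and C9 make up a ring of six atoms, a boat. N8 is bonded to C1, the carbon taking the new bond. The bond to look at next is C7-C1, then C6-B4 on the boron side. How long is each, and how much of its change has each made? The bond orders are of Wiberg's kind, in the IAO basis, at B3LYP-D3(BJ)/def2-SVP. The two members are about the same in the C7-C1 distance, the C6-B4 distance, the mean share of their change in bond order that the two forming and breaking bonds have made and the synchronicity, all at the transition state. And where on the path do these saddle points stand? The transition state is early in both members.

On to the end of the step. In each product boron holds only its two fluorines and N8, C1 is joined to C7, and C6 is the methylene end of a new double bond to C9. The reaction energy in electronic energy between the reactant and the product, each at its lowest located minimum at ωB97M-V/def2-TZVP//B3LYP-D3(BJ)/def2-SVP in the gas phase for the (methoxycarbonyl)methyl member, -27.6 kcal/mol, is lower than that for the benzyl member, -23.5 kcal/mol.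

Back to the barriers for one last check: the barrier in electronic energy above the reactant at its lowest located minimum at B3LYP-D3(BJ)/def2-SVP in the gas phase for the benzyl member, 12.8 kcal/mol, is higher than that for the (methoxycarbonyl)methyl member, 10.6 kcal/mol.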